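Notes to self on the step `[H]/[O+]=[C-:8]/[CH:1]1C(=O)C[O:2]1>>O=C1C[O:2][C:8](O)=[CH:1]1`. Start with what sits where. C1 is a ring carbon of a four-membered ring that also holds O2, a methylene group and a ketone carbon. Outside the ring, C1 carries C8, drawn with a negative formal charge and joined to a protonated oxygen drawn with a positive one. In the product `O=C1[CH:1]=[C:8](O)[O:2]C1` the ring has five members, and C8 lies in it between O2 and C1, still carrying its hydroxyl group. On the way, C8-O2 forms and C1-O2 breaks, C8-C1 rises to a double bond, and the double bond drawn from C8 to the protonated oxygen drops to a single bond. O2 moves from one carbon to its neighbour, and the reacting atoms C1, C8 and O2 make a ring of three atoms at the saddle point.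

What would one expect with no computer at hand? The forecaster reasoned that the hydroxyl group on C8 feeds electrons into the divalent carbon and should make the shift slower than in a simple carbene. It argued that the lone pair on O2 could bridge the two carbons easily, that opening the small ring should help, and that the conjugated product should help as well. Weighing these, the forecaster expected a moderate barrier. The forecaster pictured O2 bridging the two carbons almost evenly. It thought the old bond would be pulled apart early, while the new bond would finish only as the double bond develops. On those grounds it expected C1-O2 to be further along than C8-O2.

Now the optimised saddle point, geometry to begin with: C8-O2 at the transition state, 1.87 Å, and C1-O2, 1.85 Å, are about the same. For the new bond, the blind forecast of 1.90 Å for C8-O2 at the transition state came out 0.03 Å too long, which counts as a hit. The forecast of 1.92 Å for C1-O2 came out 0.07 Å too long, which counts as a hit.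

How far has each bond come? A convention is needed here: bond orders are Wiberg bond orders in the IAO basis and charges are IAO charges, at B3LYP-D3(BJ)/def2-SVP. By that measure C8-O2 has covered 42% of the way to its product bond order at the transition state, and C1-O2 has covered 45% of the way to its product bond order. On which bond is further along, the blind forecast that C1-O2 would be further along than C8-O2 at the transition state does not hold: C1-O2 and C8-O2 are about equally far along at the transition state. The link between the two carbons shows a bond order of 1.27 for C8-C1 at the transition state. As to where the saddle point lies, the transition state is central, and the path runs in one stage.

How high is the climb? The bookkeeping for energies: barriers are counted from the minimum at the reactant end of the path; unless something else is named they are given in electronic energy, in the gas phase, at ωB97M-V/def2-TZVP//B3LYP-D3(BJ)/def2-SVP. The calculation finds a barrier in electronic energy above the minimum at the reactant end of the path at ωB97M-V/def2-TZVP//B3LYP-D3(BJ)/def2-SVP in the gas phase that comes to 32.1 kcal/mol. Regarding that height, the blind forecast of 18.0 kcal/mol for the barrier in electronic energy above the minimum at the reactant end of the path at ωB97M-V/def2-TZVP//B3LYP-D3(BJ)/def2-SVP in the gas phase came out 14.1 kcal/mol too low. The step ends with a -81.3 kcal/mol reaction energy in electronic energy between the minima at the two ends of the path at ωB97M-V/def2-TZVP//B3LYP-D3(BJ)/def2-SVP in the gas phase.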